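`C/[C:4](=[CH:1]/[C:8](C(F)(F)F)=[O:7])[O:3][C:6](=O)c1cccnc1>>C[C:4](/[CH:1]=[C:8](/C(F)(F)F)[O:7][C:6](=O)c1cccnc1)=[O:3]`

`C/[C:4](=[CH:1]/[C:8](C(F)(F)F)=[O:7])[O:3][C:6](=O)c1ccccc1F>>C[C:4](/[CH:1]=[C:8](/C(F)(F)F)[O:7][C:6](=O)c1ccccc1F)=[O:3]`

As drawn, from left to right, either reaction is a 1,5-shift of an acyl group between the two oxygens of an enol ester of a 1,3-dicarbonyl compound.

The reacting chain is common to the 3-pyridyl member and the 2-fluorophenyl member. In each reactant, C4 carries a methyl group and O3 and is double-bonded to C1. C1 bears one hydrogen and is joined to C8, which carries a trifluoromethyl group and the carbonyl oxygen O7. O3 is bonded to C6, the carbonyl carbon of an ester group, and each reactant is therefore an enol ester with C4 and C1 as its enol carbons. In both reactions, O7-C6 forms and O3-C6 breaks, so the acyl group passes from O3 to O7. Along the chain, C4-O3 rises to a double bond, C1-C4 drops to a single bond, C8-C1 rises to a double bond and O7-C8 drops to a single bond.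

One group differs: the aromatic ring on C6, bonded directly to the atom that loses O3 and gains O7. In the 3-pyridyl member it is a pyridine ring, with one ring carbon between its nitrogen and the carbon bonded to C6. In the 2-fluorophenyl member it is a benzene ring, with fluorine on the ring carbon next to the carbon bonded to C6. Each product is an isomer of its reactant and again an enol ester: C4 is now a methyl ketone carbon with O3 as its carbonyl oxygen, and O7 on C8 carries the acyl group.

A barrier means, for both members, the height above the reactant at its lowest located minimum; the barriers are given in electronic energy, all of them at B3LYP-D3(BJ)/def2-SVP; gaps of 1.0 kcal/mol or less are left uncalled; no structure is optimised anew in the solvent model: the geometries are the gas-phase ones.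

In the gas phase, the 3-pyridyl member has a barrier of 15.7 kcal/mol and the 2-fluorophenyl member one of 13.8 kcal/mol, a gap of 1.9 kcal/mol with the 2-fluorophenyl member as the lower.

For the 3-pyridyl member the barrier in a conductor-like polarizable continuum model of toluene is 16.2 kcal/mol, for the 2-fluorophenyl member it is 14.3 kcal/mol: the 2-fluorophenyl member has the lower barrier, by 1.9 kcal/mol.

Going from the gas phase to the conductor-like model of toluene, the barrier of the 3-pyridyl member moves by +0.5 kcal/mol, that of the 2-fluorophenyl member by +0.5 kcal/mol: taken as the 2-fluorophenyl member's barrier less the 3-pyridyl member's, the gap is -1.9 kcal/mol before the change and after, the same to the tenth.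

Among 311 counted pairs that 235 reactions of the class form, barriers move by 0.3 kcal/mol in the median, gaps by 0.2 kcal/mol, each taken without its sign; in eight of ten pairs the gap moves by 0.5 kcal/mol at most; where the gap is called in the gas phase, in 175 pairs, the order holds in the conductor-like model of toluene in 158, turns in none and is too close to call in 17; the count takes in this pair too.

With a further pair of the class in view, carry the gap over from the gas phase to the conductor-like model of toluene unchanged and allow 0.5 kcal/mol, which covers eight cases of ten; the barriers themselves move somewhat further: 0.3 kcal/mol in the median against 0.2 kcal/mol, less than twice as far; these numbers are on the change of medium alone, not on how true the continuum model is.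

This pair's gap moves by 0.0 kcal/mol, within the allowance of 0.5 kcal/mol; the 2-fluorophenyl member has the lower barrier in the gas phase and in the conductor-like model of toluene alike: the order holds.

How often such an estimate holds was counted on some computed cases of the class; for further cases it may hold less often.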